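Exam question: when `Fc1nccnn1` reacts with `C#Cc1ccc(C(C)=O)cc1`, which bonds change, where does the transition state lie, and in what order do the bonds change?

At the reactant end of the path the reaction stands as drawn: `F[c:1]1nc[cH:8][n:6][n:2]1.CC(=O)c1ccc([C:4]#[CH:5])cc1>>CC(=O)c1ccc(-[c:4]2[cH:8]cn[c:1](F)[cH:5]2)cc1.[N:6]#[N:2]`. The fluorinated partner is a six-membered ring with three nitrogen atoms. C1 carries fluorine and is bonded to N2, N2 is bonded to N6, and N6 is bonded to C8, which carries a hydrogen. The other partner is a terminal alkyne: C5 carries a hydrogen, and C4 carries a benzene ring with an acetyl group para to it.

Comparing the two sides of the arrow, C1-C5 and C8-C4 are the new bonds, while C1-N2 and N6-C8 break. N2 and N6 leave the ring as dinitrogen. The remaining atoms make up a new six-membered ring with one nitrogen atom, in which C1 keeps its fluorine and C4 keeps its aryl group. C5 and C8 each keep their hydrogen.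

The step drawn here, read from left to right, is a Diels-Alder reaction of a triazine or pyridazine with an alkyne in which dinitrogen leaves in the same kinetic step. From the saddle point the path followed at this level leads down to the aromatic ring and dinitrogen and passes the bicyclic adduct's geometry without stopping at a minimum.

With the bonds named, the path can be followed. For all the energies that come, unless the sentence names something else, read every energy as electronic energy at B3LYP-D3(BJ)/def2-SVP in the gas phase and every barrier as measured from the complex of the two partners. For the bonds, bond orders are Wiberg bond orders in the IAO basis.

Where does the transition state lie? The transition state lies at 16% of the stretch of the path in which the bonds change. The atoms to look at there are C1 and C5, C8 and C4, and then the ring bonds C1-N2 and N6-C8. In the calculation, 16% of the way along the stretch of the path in which the bonds change, the electronic energy at B3LYP-D3(BJ)/def2-SVP in the gas phase lies 28.5 kcal/mol above the complex of the two partners; C1-C5 measures 2.00 Å (bond order 0.42), C8-C4 measures 2.32 Å (0.27), C1-N2 measures 1.38 Å (1.18), N6-C8 measures 1.37 Å (1.30). The calculation gives this saddle point a barrier that comes to 28.5 kcal/mol above the complex of the two partners, in electronic energy at B3LYP-D3(BJ)/def2-SVP in the gas phase. The same saddle point has a barrier that comes to 30.2 kcal/mol above the complex of the two partners, in electronic energy at ωB97M-V/def2-TZVP//B3LYP-D3(BJ)/def2-SVP in the gas phase.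

How far have the four bonds come at this saddle point? At the transition state the four forming and breaking bonds stand, on average, at 21% of their change in bond order; under 40% counts as early and over 60% as late, so it is early; the per cent of the stretch measures something else, the place on the way. And how do C1-C5 and N6-C8 compare there? C1-C5 is further along than N6-C8 at the transition state.

Do the four bonds change together, or one after the other? Along the path C1-C5 changes before C1-N2, and along the path N6-C8 lags behind C8-C4. For the two ring bonds that break, along the path C1-N2 and N6-C8 change together. In figures, C1-C5 is half changed at 25% of the stretch of the path in which the bonds change, and C1-N2 is half changed at 67% of that stretch. The path runs in two stages through a single transition state, with no minimum between them.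

The bonds to look at next are C1-N2 and N6-C8, and with them the new ring at C1, C5, C4 and C8. In the calculation, 99% of the way along the stretch of the path in which the bonds change, the electronic energy at B3LYP-D3(BJ)/def2-SVP in the gas phase lies 56.6 kcal/mol below the complex of the two partners; C1-C5 measures 1.42 Å (bond order 1.28), C8-C4 measures 1.42 Å (1.31), C1-N2 measures 2.26 Å (0.09), N6-C8 measures 2.32 Å (0.09). At 99% of that stretch the path is not yet at its end: the energy there lies 36.5 kcal/mol above the minimum at the product end of the path. The calculation gives the whole step a reaction energy that comes to -93.1 kcal/mol between the minima at the two ends of the path, in electronic energy at B3LYP-D3(BJ)/def2-SVP in the gas phase.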